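`C[CH:8]=[C:3]=O.COC(C[CH:6]=[O:2])OC`

I must make two bonds, C8-C6 and C3-O2, in `C[CH:8]=[C:3]=O.COC(C[CH:6]=[O:2])OC>>COC(C[C@@H:6]1[C@H:8](C)[C:3](=O)[O:2]1)OC`. C8-C3 drops to a single bond. C6-O2 drops to a single bond. The step drawn here, read from left to right, is a [2+2] cycloaddition of a ketene with a carbonyl compound to a beta-lactone.

I start with the ketene, `C[CH:8]=[C:3]=O`. C3 carries two double bonds, one to C8 and one to the ketene oxygen. C8 carries a methyl group and a hydrogen. Then the aldehyde, `COC(C[CH:6]=[O:2])OC`. C6 is the carbonyl carbon and O2 is its oxygen. C6 also carries a hydrogen and a methylene group. That methylene group leads on to a carbon with two methoxy groups and a hydrogen. None of the bonds in that side chain stands among those that change. Good, I set it aside.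

C8 goes to C6 and C3 goes to O2, so a ring closes. The product is `COC(C[C@H:6]1[O:2][C:3](=O)[C@H:8]1C)OC`. It holds a four-membered ring. I walk round it: C6, C8, C3, O2, back to C6. The methyl group stays on C8. The side chain with the two methoxy groups stays on C6. C3 keeps the ketene oxygen as its carbonyl oxygen.

That settles the two ends as drawn. What lies between them is open, and I write down my questions. How high is the barrier? Where along the path does the transition state lie? Do C8-C6 and C3-O2 change together or one after the other? How many stages does the path run through? And what is the reaction energy?

I need two conventions now. Unless something else is named, an energy here is an electronic energy at B3LYP-D3(BJ)/def2-SVP in the gas phase, and a barrier is counted from the complex of the two partners. For the bonds, the bond orders are of Wiberg's kind, in the IAO basis.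

On the way up I watch two contacts, C8-C6 and C3-O2, and I read the length and the bond order of each. In the calculation, 26% into the stretch of the path in which the bonds change, the electronic energy at B3LYP-D3(BJ)/def2-SVP in the gas phase stands at 26.8 kcal/mol above the complex of the two partners; C8-C6 is 2.52 Å long (bond order 0.15), C3-O2 is 1.86 Å long (0.32).

Now the saddle point, and its place on the path. On the computed path, the transition state comes at 38% of the stretch of the path in which the bonds change. Judged by how far the bond changes have come, the transition state is central. Next I want its height. The calculation gives a barrier in electronic energy above the complex of the two partners at B3LYP-D3(BJ)/def2-SVP in the gas phase that comes to 29.4 kcal/mol. Beside it stands a barrier in electronic energy above the complex of the two partners at ωB97M-V/def2-TZVP//B3LYP-D3(BJ)/def2-SVP in the gas phase that comes to 31.7 kcal/mol.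

Now the question of timing. I take each new bond on its own. C8-C6 reaches half of its change at 49% of the stretch of the path in which the bonds change. C3-O2 reaches half of its change at 38% of that stretch.

I still owe an answer on the stages. The path has a single stage.

Past the top I look at the same two contacts once more, and at the energy. Next on the computed path, 74% into the stretch of the path in which the bonds change, the electronic energy at B3LYP-D3(BJ)/def2-SVP in the gas phase stands at 12.2 kcal/mol above the complex of the two partners; C8-C6 is 1.96 Å long (bond order 0.77), C3-O2 is 1.43 Å long (0.90). The point at 74% of that stretch is not the path's end: its energy stands 41.0 kcal/mol above the minimum at the product end of the path. The calculation puts the whole step at a reaction energy in electronic energy between the minima at the two ends of the path at B3LYP-D3(BJ)/def2-SVP in the gas phase that comes to -28.8 kcal/mol.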